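Let us put both molecules on the board and read them before we ask for any energy. The diene is `FC(F)(F)[C:2]([CH:7]=[CH2:1])=[CH2:5]`. Its trifluoromethyl group sits on C2, an inner carbon of the four-carbon chain, so the methylene end C5 is the neighbour of the substituted carbon, while the other methylene end, C1, hangs on C7, which carries only a hydrogen. The partner is `O=C[C:6](Cl)=[CH2:8]`. Here C6 bears both the chlorine and the aldehyde group, and C8 is a plain methylene end.

The product, `O=C[C@:6]1(Cl)[CH2:5][C:2](C(F)(F)F)=[CH:7][CH2:1][CH2:8]1`, tells us how the ends are joined. C1-C8 forms and C5-C6 forms. C1-C7, C2-C5 and C8-C6 each drop to a single bond, and C7-C2 rises to a double bond. The product holds a six-membered carbon ring in which C6, with chlorine and aldehyde still on it, is joined through C5 to the carbon that bears the trifluoromethyl group.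

At the saddle point the reacting atoms form a ring of six atoms, the diene is s-cis and the approach is endo. The saddle point and the minima on both sides of it were optimised at B3LYP-D3(BJ)/def2-SVP in the gas phase, and every other level we write down is a single point on those structures.

Now the questions. How high is the barrier at the level that gave the structures? What does the same saddle point give at each of the other levels? A word on bookkeeping comes before any answer: barriers are counted from the separated molecules; unless something else is named they are given in electronic energy, in the gas phase, at B3LYP-D3(BJ)/def2-SVP.

For the geometry's own level, we write a barrier in electronic energy above the separated molecules at B3LYP-D3(BJ)/def2-SVP in the gas phase that comes to 7.4 kcal/mol, and next to it a -51.2 kcal/mol reaction energy in electronic energy between the separate, relaxed molecules of the two sides at B3LYP-D3(BJ)/def2-SVP in the gas phase.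

What is the share of the dispersion term in that barrier? With the term left out, we have a barrier in electronic energy above the separated molecules at B3LYP/def2-SVP//B3LYP-D3(BJ)/def2-SVP in the gas phase that comes to 17.2 kcal/mol. Put as a difference, at B3LYP-D3(BJ)/def2-SVP, in electronic energy, the D3(BJ) dispersion term lowers the barrier, counted from the separated molecules, by 9.8 kcal/mol.

Next on the board is the level that keeps the basis set of the geometry. The single points yield a barrier in electronic energy above the separated molecules at ωB97X-D/def2-SVP//B3LYP-D3(BJ)/def2-SVP in the gas phase that comes to 12.1 kcal/mol. Against our starting entry, in electronic energy in the gas phase, the change from B3LYP-D3(BJ)/def2-SVP to ωB97X-D/def2-SVP//B3LYP-D3(BJ)/def2-SVP raises the barrier, counted from the separated molecules, by 4.7 kcal/mol.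

The same name with the other basis set comes next, and the calculation finds a barrier in electronic energy above the separated molecules at ωB97X-D/6-311+G(d,p)//B3LYP-D3(BJ)/def2-SVP in the gas phase that comes to 13.8 kcal/mol. For this entry, in electronic energy in the gas phase, the change from B3LYP-D3(BJ)/def2-SVP to ωB97X-D/6-311+G(d,p)//B3LYP-D3(BJ)/def2-SVP raises the barrier, counted from the separated molecules, by 6.4 kcal/mol. The reaction energy beside it is a -53.1 kcal/mol reaction energy in electronic energy between the separate, relaxed molecules of the two sides at ωB97X-D/6-311+G(d,p)//B3LYP-D3(BJ)/def2-SVP in the gas phase.

One level is left. Its single points come out with a barrier in electronic energy above the separated molecules at M06-2X/def2-TZVP//B3LYP-D3(BJ)/def2-SVP in the gas phase that comes to 14.1 kcal/mol, along with a -49.2 kcal/mol reaction energy in electronic energy between the separate, relaxed molecules of the two sides at M06-2X/def2-TZVP//B3LYP-D3(BJ)/def2-SVP in the gas phase. As for the difference, in electronic energy in the gas phase, the change from B3LYP-D3(BJ)/def2-SVP to M06-2X/def2-TZVP//B3LYP-D3(BJ)/def2-SVP raises the barrier, counted from the separated molecules, by 6.7 kcal/mol.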